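Start with what the two paths share. You have one molecule of the ketene `Fc1c(F)c(F)c([C:8]([CH:7]=[C:10]=[O:4])=[O:1])c(F)c1F` and one of propyne, `C[C:9]#[CH:2]`, and both paths turn this same pair into a six-membered ring that holds one oxygen and a ketone group.

Look at the ketene from one end to the other. C8 carries the pentafluorophenyl ring and the acyl oxygen O1. C7 bears one hydrogen and joins C8 to the ketene carbon C10, and C10 carries O4. On each path, two bonds form, one at O1 and one at C10. The ring then consists of O1, C8, C7, C10 and the two alkyne carbons. On both paths C8-C7 rises to a double bond, while O1-C8 and C7-C10 each drop to a single bond. O4 stays on C10 as the ketone oxygen, and the triple bond of propyne ends up as a double bond in the ring.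

Where, then, is the fork? It lies in the alkyne, whose two carbons differ: C9 carries the methyl group and C2 carries a hydrogen. On the substituted carbon at ketene carbon path, O1-C2 and C10-C9 form, and the product is `C[c:9]1[cH:2][o:1][c:8](-c2c(F)c(F)c(F)c(F)c2F)[cH:7][c:10]1=[O:4]`. Walk round that ring and you find the methyl-bearing carbon right beside the ketone carbon. On the substituted carbon at acyl oxygen path, O1-C9 and C10-C2 form, and the product is `Cc1cc(=O)cc(-c2c(F)c(F)c(F)c(F)c2F)o1`. Here the methyl-bearing carbon sits beside the ring oxygen.

Two questions are open. How high is each barrier, counted from the same pair of separated molecules? And what tells the two transition states apart? One note on the tools: the charges are IAO charges and the bond orders are of Wiberg's kind, in the IAO basis, at B3LYP-D3(BJ)/def2-SVP.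

Take the new bonds of the first product. The optimised structure has 2.20 Å for O1-C2 and 2.08 Å for C10-C9 at the transition state of the substituted carbon at ketene carbon path. Now the pair of the second product: the calculation places them at 2.38 Å for O1-C9 and 1.96 Å for C10-C2 at the transition state of the substituted carbon at acyl oxygen path.

How high are the barriers? A word on the energies: what follows is electronic energy at ωB97M-V/def2-TZVP on geometries from B3LYP-D3(BJ)/def2-SVP in the gas phase wherever nothing else is named, with each barrier counted from the separated molecules. Going from the substituted carbon at ketene carbon path to the substituted carbon at acyl oxygen path lowers the barrier in electronic energy above the separated molecules at ωB97M-V/def2-TZVP//B3LYP-D3(BJ)/def2-SVP in the gas phase by 5.2 kcal/mol, from 23.4 kcal/mol to 18.2 kcal/mol. That brings us to the verdict: the substituted carbon at acyl oxygen path is favoured over the substituted carbon at ketene carbon path, of the paths computed.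

What sets the two transition states apart? Take it one question at a time. Which new bond has come further on the first path? C10-C9 is further along than O1-C2 at the transition state of the substituted carbon at ketene carbon path. And on the second? At the transition state of the substituted carbon at acyl oxygen path, O1-C9 is less advanced than C10-C2. How far along its whole path does each saddle point stand? The transition state is early in both paths.

Now the charges, starting with the acyl oxygen: The charge on O1 at the transition state of the substituted carbon at acyl oxygen path, -0.46 e, is more negative than that at the transition state of the substituted carbon at ketene carbon path, -0.43 e. What about the ketene carbon? The charge on C10 at the transition state of the substituted carbon at ketene carbon path, 0.43 e, and that at the transition state of the substituted carbon at acyl oxygen path, 0.43 e, are about the same. That leaves the two alkyne carbons, where you find C2 with a charge of -0.06 e at the transition state of the substituted carbon at ketene carbon path and C9 with a charge of -0.07 e. Beside these stand C9 with a charge of 0.16 e at the transition state of the substituted carbon at acyl oxygen path and C2 with a charge of -0.25 e.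

What about the two products? The reaction energy in electronic energy between the separate, relaxed molecules of the two sides at ωB97M-V/def2-TZVP//B3LYP-D3(BJ)/def2-SVP in the gas phase on the substituted carbon at ketene carbon path, -56.4 kcal/mol, is higher than that on the substituted carbon at acyl oxygen path, -58.5 kcal/mol.

One last question: how high are the two barriers with the method used for the geometries? The barrier in electronic energy above the separated molecules at B3LYP-D3(BJ)/def2-SVP in the gas phase on the substituted carbon at acyl oxygen path, 10.9 kcal/mol, is lower than that on the substituted carbon at ketene carbon path, 15.6 kcal/mol.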